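`c1ccc([C:6](=[O:3])[SiH3:4])cc1>>c1ccc([C:6][O:3][SiH3:4])cc1` and `CC(C)(C)[C:6](=[O:3])[SiH3:4]>>CC(C)(C)[C:6][O:3][SiH3:4]`.

Taken from left to right as drawn, each of the two reactions is a 1,2-shift of silicon from carbon to oxygen in an acylsilane.

Same reacting core in both reactions: carbon C6, oxygen O3 and silicon Si4, which carries three hydrogens. The left-hand side of each reaction holds one acylsilane, with C6 double-bonded to O3 and singly bonded to Si4. The right-hand side again holds one molecule, now with the chain C6, O3, Si4, and C6 has two bonds there: one to O3 and one to the group it carries. For both reactions, Si4-O3 forms, Si4-C6 breaks and C6-O3 drops to a single bond. The one thing changed from member to member is the group on C6: a phenyl ring in the phenyl member, a tert-butyl group in the tert-butyl member. On both sides of each reaction, that group sits directly on C6, an atom whose bonds change, attached through one ring carbon in the phenyl member and through the central carbon of the group in the tert-butyl member.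

Gas phase and electronic energy are common to the four reaction energies; either member's reaction energy is a difference between the reactant and the product, each at its lowest located minimum: right-hand side less left-hand side; reactants and products keep the structures optimised at B3LYP-D3(BJ)/def2-SVP, at whichever level their energy is computed; lower means more negative or less positive, and a lower member is named only where the two differ by more than 1.0 kcal/mol.

Taken at M06-2X/def2-TZVP, the reaction energy is 25.7 kcal/mol in the phenyl member's case and 28.2 kcal/mol in the tert-butyl member's: the phenyl member is lower in reaction energy by 2.5 kcal/mol.

The reaction energies at ωB97M-V/def2-TZVP are 26.3 kcal/mol (the phenyl member) and 28.9 kcal/mol (the tert-butyl member), so that the phenyl member lies 2.6 kcal/mol lower.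

Run the tert-butyl member's reaction forwards and the phenyl member's backwards, on paper: the energy of that exchange is the tert-butyl member's reaction energy less the phenyl member's.

From M06-2X/def2-TZVP to ωB97M-V/def2-TZVP, +0.6 kcal/mol is the shift of the phenyl member's reaction energy and +0.7 kcal/mol that of the tert-butyl member's; that takes the difference from +2.5 kcal/mol to +2.6 kcal/mol: a change of 0.1 kcal/mol.

Within the class (98 counted pairs from 80 reactions), this change of level shifts a reaction energy by 0.6 kcal/mol and the difference within a pair by 0.1 kcal/mol, median sizes; in eight pairs out of ten the difference changes by at most 0.2 kcal/mol; ranking is possible at M06-2X/def2-TZVP for 47 pairs: at ωB97M-V/def2-TZVP the ranking comes out the same in 45, opposite in none, too close to call in 2; this pair is one of the pairs counted for the class.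

For one more pair from the class, no correction is applied: the difference at M06-2X/def2-TZVP is taken over at ωB97M-V/def2-TZVP, and eight times out of ten that misses by 0.2 kcal/mol or less; of the 47 ranked pairs the ranking survives in 45; single reaction energies are shifted at least twice as much, 0.6 kcal/mol against 0.1 kcal/mol in the median; the 0.2 kcal/mol reflects how the differences scatter, not how accurate either level is.

This pair: a change of 0.1 kcal/mol in the difference, within the 0.2 kcal/mol that covers eight pairs in ten; the ranking is the same both times: the phenyl member lies lower at M06-2X/def2-TZVP and at ωB97M-V/def2-TZVP.

How often such an estimate holds was counted on some computed cases of the class; for further cases it may hold less often.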